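Two groups stand on reacting atoms in `CC(=O)[C:9]([CH:3]=[CH2:5])=[CH2:7].FC(F)[CH:4]=[O:2]>>CC(=O)[C:9]1=[CH:3][CH2:5][O:2][C@@H:4](C(F)F)[CH2:7]1`: an acetyl group on C9, which is bonded to the methylene end C7, and a difluoromethyl group on C4, the carbon of the aldehyde carbonyl. C5, the other diene end, is a plain methylene joined to C3. The step drawn here, read from left to right, is a hetero-Diels-Alder reaction of a diene with a heterodienophile. As drawn, C7-C4 and C5-O2 are new bonds, and a six-membered ring closes with them. C9-C3 rises to a double bond, while C7-C9, C3-C5 and C4-O2 each drop to a single bond.

The forecaster reasoned that the difluoromethyl group would pull electron density from C4 and make the aldehyde a good dienophile. It judged that the acetyl group would work against this by drawing density from the diene. Its main effect, the forecaster argued, should lie in the enone conjugation of the product, and the barrier should not rise greatly on its account. The forecaster concluded that these two effects would fix the height of the barrier. For the energy of the whole step, the forecaster reasoned that two pi bonds would be traded for two sigma bonds. It expected a relatively weak carbonyl pi bond among those lost (a mistake, as a carbonyl pi bond is stronger than a carbon-carbon pi bond) and a strong carbon-oxygen bond among those made. It also mistakenly held that the product should gain enone conjugation, which the starting diene already has. The forecaster concluded that the step would be clearly exothermic.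

Unless something else is named, an energy here is an electronic energy at ωB97M-V/def2-TZVP on geometries from B3LYP-D3(BJ)/def2-SVP in the gas phase and a barrier is counted from the separated molecules. The calculation finds a 17.5 kcal/mol barrier at ωB97M-V/def2-TZVP//B3LYP-D3(BJ)/def2-SVP in the gas phase, in electronic energy, above the separated molecules. The blind forecast of 22.0 kcal/mol for the barrier in electronic energy above the separated molecules at ωB97M-V/def2-TZVP//B3LYP-D3(BJ)/def2-SVP in the gas phase proved 4.5 kcal/mol too high.

A second starting point is the complex that the two partners form, and there the saddle point stands at a 21.9 kcal/mol barrier at ωB97M-V/def2-TZVP//B3LYP-D3(BJ)/def2-SVP in the gas phase, in electronic energy, above the complex of the two partners. The same two zeros can also be compared at the level of the geometries. Counted from the complex of the two partners the barrier in electronic energy at B3LYP-D3(BJ)/def2-SVP in the gas phase is 6.6 kcal/mol higher than counted from the separated molecules. Keep basis-set superposition in mind: with a double-zeta basis, partners that sit close use each other's basis functions, so the complex and the saddle point both come out a few kcal/mol too low relative to the separated molecules.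

The next thing to vary is the level, with every geometry left untouched. With the saddle point and the minima on both sides kept as optimised at B3LYP-D3(BJ)/def2-SVP, the barrier in electronic energy above the separated molecules in the gas phase comes to 10.7 kcal/mol at B3LYP-D3(BJ)/def2-SVP, 16.7 kcal/mol at B3LYP/6-31G(d), 17.0 kcal/mol at M06-2X/def2-TZVP, 17.1 kcal/mol at ωB97X-D/6-311+G(d,p) and 17.5 kcal/mol at ωB97M-V/def2-TZVP. Taken one at a time, going from B3LYP-D3(BJ)/def2-SVP to B3LYP/6-31G(d)//B3LYP-D3(BJ)/def2-SVP, in electronic energy in the gas phase, raises the barrier, counted from the separated molecules, by 6.0 kcal/mol. Next, going from B3LYP-D3(BJ)/def2-SVP to M06-2X/def2-TZVP//B3LYP-D3(BJ)/def2-SVP, in electronic energy in the gas phase, raises the barrier, counted from the separated molecules, by 6.3 kcal/mol, and going from B3LYP-D3(BJ)/def2-SVP to ωB97X-D/6-311+G(d,p)//B3LYP-D3(BJ)/def2-SVP, in electronic energy in the gas phase, raises the barrier, counted from the separated molecules, by 6.4 kcal/mol.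

Continuum solvent is the last thing varied. For acetonitrile, going from the gas phase to a conductor-like polarizable continuum model of acetonitrile at B3LYP-D3(BJ)/def2-SVP, in electronic energy, moves the barrier, counted from the separated molecules, by 0.5 kcal/mol: the two values count as about the same, and going from the gas phase to the SMD (solvation model based on density) continuum model of acetonitrile at B3LYP-D3(BJ)/def2-SVP, in electronic energy, moves the barrier, counted from the separated molecules, by 0.0 kcal/mol: the two values count as about the same. For toluene, going from the gas phase to a conductor-like polarizable continuum model of toluene at B3LYP-D3(BJ)/def2-SVP, in electronic energy, moves the barrier, counted from the separated molecules, by 0.2 kcal/mol: the two values count as about the same, and going from the gas phase to the SMD (solvation model based on density) continuum model of toluene at B3LYP-D3(BJ)/def2-SVP, in electronic energy, moves the barrier, counted from the separated molecules, by 0.1 kcal/mol: the two values count as about the same.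

The path ends at a reaction energy of -30.5 kcal/mol at ωB97M-V/def2-TZVP//B3LYP-D3(BJ)/def2-SVP in the gas phase, in electronic energy, between the minima at the two ends of the path. The geometry's own level has a reaction energy of -29.3 kcal/mol at B3LYP-D3(BJ)/def2-SVP in the gas phase, in electronic energy, between the minima at the two ends of the path. The calculation also reaches a reaction energy of -37.5 kcal/mol at ωB97M-V/def2-TZVP//B3LYP-D3(BJ)/def2-SVP in the gas phase, in electronic energy, between the separate, relaxed molecules of the two sides. The blind forecast of -19.0 kcal/mol for the reaction energy in electronic energy between the separate, relaxed molecules of the two sides at ωB97M-V/def2-TZVP//B3LYP-D3(BJ)/def2-SVP in the gas phase proved 18.5 kcal/mol too high.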